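Which bonds change in `C1CC1C1CC[C:4](=[O+:1][O-:2])[CH2:5]C1>>C1CC1[C@@H]1CC[C:4]([O:1][OH:2])=[CH:5]C1`, and how high is the barrier of this step? H5-O2 has to form and H5-C5 has to break. In the same step, C5-C4 rises to a double bond and C4-O1 drops to a single bond. As drawn, from left to right, this step is a 1,4-shift of a hydrogen from the syn alkyl group of a carbonyl oxide to its end oxygen.

The reactant holds a six-membered carbon ring with a cyclopropyl group on it. That group stands on the ring carbon opposite C4. C4 carries the oxygen pair, with the formal positive charge on O1 and the formal negative charge on O2, while its ring neighbour C5 bears H5.

How long are the two bonds that H5 shares at the transition state? The optimised saddle point has 1.40 Å for H5-O2 and 1.33 Å for H5-C5 at the transition state. For comparison, the path starts with H5-C5 at 1.11 Å at the reactant end of the path and ends with H5-O2 at 0.97 Å at the product end of the path.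

The charges are IAO charges and the bond orders are of Wiberg's kind, in the IAO basis, at B3LYP-D3(BJ)/def2-SVP. How far has each bond come? H5-O2 has made 40% of its change in bond order at the transition state, and H5-C5 has made 44% of its change in bond order. At the transition state, H5-C5 and H5-O2 are about equally far along. Where between reactant and product does this structure lie? The saddle point is central, and on average the two forming and breaking bonds stand at 42% of their change in bond order at the transition state. Is there an intermediate on the way? The path runs in one stage.

What charge does H5 carry as it crosses from carbon to oxygen? The calculation has H5 with a charge of 0.15 e at the reactant end of the path and H5 with a charge of 0.24 e at the transition state. The receiving oxygen has O2 with a charge of -0.46 e at the reactant end of the path and O2 with a charge of -0.41 e at the transition state.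

Now the energy: how high is the climb, and where does the step end? Energies are given in electronic energy with zero-point energy at ωB97M-V/def2-TZVP//B3LYP-D3(BJ)/def2-SVP in the gas phase and a barrier is counted from the reactant at its lowest located minimum, unless something else is named. The calculation gives a barrier of 12.2 kcal/mol at ωB97M-V/def2-TZVP//B3LYP-D3(BJ)/def2-SVP in the gas phase, in electronic energy with zero-point energy, above the reactant at its lowest located minimum. The whole step, from the carbonyl oxide to the unsaturated hydroperoxide, comes out with a reaction energy of -20.6 kcal/mol at ωB97M-V/def2-TZVP//B3LYP-D3(BJ)/def2-SVP in the gas phase, in electronic energy with zero-point energy, between the reactant and the product, each at its lowest located minimum.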